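`[CoH:4]<-1(<-[C-]#[O+])(<-[P:1](C)(C)C)(<-[CH:3](C[C@@]2(C(F)(F)F)c3cc(ccc3NC(O2)=O)Cl)=[CH2:5]1)<-[C-:6]#[O+]`

The carbamate ring, fused to a chlorinated benzene ring and carrying a trifluoromethyl group, stays the same on both sides of the step, as does the methylene link from that ring to C3. The step reads: `[CoH:4]<-1(<-[C-]#[O+])(<-[P:1](C)(C)C)(<-[CH:3](C[C@@]2(C(F)(F)F)c3cc(ccc3NC(O2)=O)Cl)=[CH2:5]1)<-[C-:6]#[O+]>>[Co:4](<-[C-]#[O+])(<-[P:1](C)(C)C)([CH2:5][CH2:3]C[C@]1(c2cc(Cl)ccc2NC(O1)=O)C(F)(F)F)<-[C-:6]#[O+]`. Arrows mark atoms through which ligands lend electrons to the metal, and arrows from neighbouring carbons stand for one side-on hold. At the start C3 and C5 hold Co4 side-on as an alkene, while at the end C5 alone is drawn on Co4 as an alkyl carbon and the former H4 sits on C3. At the start Co4 holds trimethylphosphine and two carbon monoxide ligands. The step is a hydride shift from cobalt to the inner carbon of a bound alkene. C3-H4 forms, and Co4-H4 and Co4-C3 pass into an agostic contact. A neural network potential named OrbMol v2 produced both geometries and energies; OrbMol v2 was fitted to ωB97M-V/def2-TZVPD, and a small network taught at that level on like steps corrected both geometries and energies. It is not drawn, but at the end H4 and C3 are still held by Co4, an agostic contact.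

The forecaster saw the structures, the type of step, the method and a remark on the start, and no number. The forecaster read the metal as a trigonal bipyramid with a filled valence shell, with H4 and P1 in the axial sites and the alkene and both carbonyls in the equatorial plane. It reasoned that the alkene had to turn about the metal until it lay roughly in line with Co4-H4 while H4 bent away from P1, and it judged that this turn, which gave up back-donation already contested by the carbonyls, made up much of the barrier. It expected the strongly donating phosphine to enrich the hydride and ease its migration, and it judged that the substituent on C3, held off by its methylene link, added only slight crowding, with the electron-poor ring too distant to matter much. For the product it pictured a linear alkyl with C5 on Co4 and a vacant site, and it weighed the new carbon-hydrogen and metal-carbon bonds against the lost alkene hold and metal-hydride bond. It reasoned that a weak agostic contact from a nearby carbon-hydrogen bond recovered part of the vacancy and left the step slightly uphill. It expected a tight saddle point in which Co4-H4 was stretched only modestly while C3-H4 was still long.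

The complex was taken as a singlet at all three points. At the start the alkene lies across the line from Co4 to H4, so its turn is part of the climb. On Co4, P1 starts opposite H4, and at the end it still stands opposite H4. Counting starts at the starting form, with gas-phase electronic energy. The hydrogen transfer passes through a saddle point 8.4 kcal/mol above the start. The barrier is that of one initial conformer. For the barrier the guess was 13.0 kcal/mol, 4.6 kcal/mol too high. The second minimum sits 5.3 kcal/mol above the first, which leaves 3.1 kcal/mol for the reverse step. The guess for the end minus the start, 3.0 kcal/mol, came out 2.3 kcal/mol too low. The electronic energies contain no zero-point energy, and a hydrogen moves in this step. At the saddle point C3-H4 is 1.62 Å, in the second minimum 1.22 Å. For C3-H4 in the transition state the guess, 1.62 Å, equals what was computed. Co4-H4 runs from 1.46 Å through 1.49 Å in the transition state to 1.64 Å. On Co4-H4 at the saddle point the forecaster said 1.53 Å, which is 0.04 Å too long. At the transition state Co4-C3 measures 2.13 Å; it is 2.07 Å in the first minimum and 2.15 Å in the second minimum. At the transition state the angle Co4-H4-C3 comes to 86°. The other distances complete the picture. Co4-C5 goes from 2.06 Å at the saddle to 1.97 Å in the second minimum. C3-C5 is 1.40 Å in the first minimum, 1.40 Å at the saddle and 1.48 Å in the second minimum. At the saddle point Co4-P1 measures 2.16 Å; it is 2.24 Å in the first minimum and 2.13 Å in the second minimum. One arrangement of the ligands was computed. No other reactive group of the molecule was tried. The other steps of the cycle were not computed. The drawing fixed which carbon ends on cobalt, and the calculation did not choose it.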